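`COC(=O)[C:9]1=[CH:6][CH:5]=[CH:7][CH2:4][S:8]1`

Student: What happens to this ring opening when the group on C9 is changed?

Tutor: Let us begin with what stays the same. Both reactions are the same kind of ring opening, drawn here for the methoxycarbonyl member: `COC(=O)[C:9]1=[CH:6][CH:5]=[CH:7][CH2:4][S:8]1>>COC(=O)[C:9](/[CH:6]=[CH:5]\[CH:7]=[CH2:4])=[S:8]`. Each reactant is a six-membered ring with one sulfur atom in it. S8 sits between C9 and C4. In both members S8-C4 breaks and the ring opens to a chain. S8-C9, C4-C7 and C5-C6 each rise to a double bond; C7-C5 and C6-C9 each drop to a single bond.

What differs is the group on C9: the methoxycarbonyl group in one member, and in the other the (trimethylsilyl)methyl group, `C[Si](C)(C)C[C:9]1=[CH:6][CH:5]=[CH:7][CH2:4][S:8]1`. That group stands on a carbon bonded to S8, one end of the breaking bond. What does the swap do to the barrier? How long is S8-C4 at each transition state? What charge sits on C4 and on S8 there?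

One convention before any number: read every energy as electronic energy at ωB97M-V/def2-TZVP on geometries from B3LYP-D3(BJ)/def2-SVP in the gas phase unless the sentence names something else, and every barrier as measured from the reactant at its lowest located minimum. Now the barrier. In the calculation, from the methoxycarbonyl member to the (trimethylsilyl)methyl member the barrier in electronic energy above the reactant at its lowest located minimum at ωB97M-V/def2-TZVP//B3LYP-D3(BJ)/def2-SVP in the gas phase goes down by 3.9 kcal/mol, from 35.8 kcal/mol to 31.9 kcal/mol. Beside that pair of barriers stands another: the barrier in electronic energy above the reactant at its lowest located minimum at B3LYP-D3(BJ)/def2-SVP in the gas phase for the (trimethylsilyl)methyl member, 24.5 kcal/mol, is lower than that for the methoxycarbonyl member, 28.5 kcal/mol.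

Where does the step end? It ends at the open chain, `C=C/C=C\C(=S)C(=O)OC` for the methoxycarbonyl member, and the reaction energy in electronic energy between the reactant and the product, each at its lowest located minimum at ωB97M-V/def2-TZVP//B3LYP-D3(BJ)/def2-SVP in the gas phase for the methoxycarbonyl member, 25.3 kcal/mol, is higher than that for the (trimethylsilyl)methyl member, 18.5 kcal/mol.

Now look at each transition state in turn. The charges are IAO charges and the bond orders are of Wiberg's kind, in the IAO basis, at B3LYP-D3(BJ)/def2-SVP. Along the path, the transition state is late in both members. Begin with the bond that breaks, right beside the changed group: S8-C4 at the transition state of the methoxycarbonyl member, 2.64 Å, is longer than that bond at the transition state of the (trimethylsilyl)methyl member, 2.60 Å. At C4, the other end of that bond, the charge on C4 at the transition state of the methoxycarbonyl member, -0.21 e, and that at the transition state of the (trimethylsilyl)methyl member, -0.21 e, are about the same. Then comes S8, the atom bonded to C9: the charge on S8 at the transition state of the methoxycarbonyl member, -0.01 e, is more positive than that at the transition state of the (trimethylsilyl)methyl member, -0.10 e.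

Does the charge on S8 go along with the barrier here?

In this pair the lower barrier in electronic energy above the reactant at its lowest located minimum at ωB97M-V/def2-TZVP//B3LYP-D3(BJ)/def2-SVP in the gas phase goes with the more negative charge on S8 at the transition state.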